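Student: How high is the barrier for `Fc1ccc([N:3]=[N+:2]=[N-:7])cc1.C[C:6]#[C:1]c1cccnc1>>C[c:6]1[n:7][n:2][n:3](-c2ccc(F)cc2)[c:1]1-c1cccnc1`, and what does its transition state look like?

Tutor: The forecaster thought that neither molecule looked strongly activated. Let us set that thought beside the drawing before we go on. The step drawn here, read from left to right, is a 1,3-dipolar cycloaddition of an azide to an alkyne. Partner A is `[N-:7]=[N+:2]=[N:3]c1ccc(F)cc1`, which bears N2, N3 and N7, and partner B is `C[C:6]#[C:1]c1cccnc1`, which bears C1 and C6.

Read the drawing slowly. The azide chain runs N3, N2, N7, with the fluorophenyl ring on N3 and N7 at the free end. The alkyne carbons are C1, which carries the pyridyl ring, and C6, which carries the methyl group. The product holds a five-membered ring. Two new bonds must form to reach it, N3-C1 and N7-C6.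

Now follow the reasoning made from those structures alone. The forecaster pictured the azide as the three-atom dipole and the alkyne as the two-atom partner. The forecaster judged that the alkyne would be roughly electroneutral, with only a mild pull from the pyridyl ring. The forecaster assumed that the fluorine would exert a weak pull and would not change the character of the dipole much. With no strong match between the two molecules, the barrier should be that of an unactivated azide adding to an unactivated disubstituted alkyne.

The two new bonds were expected to differ in length at the transition state. The forecaster reasoned that the fluorophenyl and pyridyl rings would get in each other's way as N3 and C1 approached. The forecaster argued that the substituted nitrogen would also be less electrophilic, which should keep N3-C1 the longer bond. N7 should be the more reactive end of the dipole and the methyl group should be small, so N7-C6 should be the shorter bond. The forecaster reasoned that a strongly exothermic ring closure should keep the saddle point from being late. The forecaster concluded that the transition state would be central.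

Keep those expectations in mind, and let us take the calculation one item at a time, starting with the geometry of the saddle point. The optimised structure has N3-C1 measuring 2.29 Å at the transition state. The forecast of 2.28 Å for N3-C1 came out 0.01 Å too short, which counts as a hit. Across the forming ring, the same structure has N7-C6 measuring 2.07 Å. The forecast of 2.14 Å for N7-C6 came out 0.07 Å too long, which counts as a hit. Set side by side, N3-C1 at the transition state, 2.29 Å, is longer than N7-C6, 2.07 Å. For comparison, the finished ring has N3-C1 measuring 1.38 Å at the product end of the path and N7-C6 measuring 1.36 Å.

Energy is the next subject, and we need to fix its terms. Please note that what follows is electronic energy at ωB97M-V/def2-TZVP on geometries from B3LYP-D3(BJ)/def2-SVP in the gas phase, with each barrier counted from the complex of the two partners, wherever nothing else is named. It helps to split the climb into its parts, the cost of bending each partner and the attraction between them. The 20.8 kcal/mol of electronic energy to distort partner A, the 9.9 kcal/mol of electronic energy to distort partner B and the electronic interaction energy of -17.2 kcal/mol between them add up to the barrier of 13.5 kcal/mol in electronic energy above the separated molecules at B3LYP-D3(BJ)/def2-SVP in the gas phase. For the height you asked about, the calculation gives a barrier of 27.4 kcal/mol in electronic energy above the complex of the two partners at ωB97M-V/def2-TZVP//B3LYP-D3(BJ)/def2-SVP in the gas phase. The blind forecast of 28.0 kcal/mol for the barrier in electronic energy above the complex of the two partners at ωB97M-V/def2-TZVP//B3LYP-D3(BJ)/def2-SVP in the gas phase came out 0.6 kcal/mol too high, which counts as a hit. The path ends at the product, with a reaction energy of -62.0 kcal/mol in electronic energy between the minima at the two ends of the path at ωB97M-V/def2-TZVP//B3LYP-D3(BJ)/def2-SVP in the gas phase.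

That leaves your second question, the look of the transition state, and again two terms need fixing. Here the bond orders are of Wiberg's kind, in the IAO basis and the charges are IAO charges, at B3LYP-D3(BJ)/def2-SVP. Along the path the bonds change in one stage. At the saddle point the two new bonds show an N3-C1 bond order of 0.22 at the transition state and an N7-C6 bond order of 0.35. Within the partners, the same structure shows an N2-N7 bond order of 2.09 and a C1-C6 bond order of 2.40. Between the two molecules, partner A has taken up 0.04 e of charge at the transition state, and partner B has given up 0.04 e of charge at the transition state. Next comes progress toward the product: N3-C1 has covered 18% of the way to its product bond order at the transition state, and N7-C6 has covered 26% of the way to its product bond order. On average the two forming bonds stand at 22% of their change in bond order. The pair of new bonds has a synchronicity of 0.83 at the transition state. On the look of the saddle point as a whole, the blind forecast that the transition state would be central does not hold: the saddle point is early.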